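`CCC[C@H:2]1[CH2:8][C:4](=O)[O:3]1>>CCC[CH:2]=[O:3].O=[C:4]=[CH2:8]`

`O=[C:4]1[CH2:8][C@H:2](c2ccc(C(F)(F)F)cc2)[O:3]1>>O=[C:4]=[CH2:8].FC(F)(F)c1ccc([CH:2]=[O:3])cc1`

As drawn, from left to right, either reaction is a [2+2] cycloreversion of a beta-lactone to a ketene and a carbonyl compound.

The single change between the two structures is the group on C2, which is propyl in the propyl member and 4-(trifluoromethyl)phenyl in the 4-(trifluoromethyl)phenyl member. Each reactant is a beta-lactone, a four-membered cyclic ester. The ring runs from C2 to C8, on to the carbonyl carbon C4, then to the ring oxygen O3 and back to C2. C2 is a stereocentre that bears one hydrogen and the varied group, and C8 is a methylene carbon. In both reactions, C8-C2 breaks and O3-C4 breaks, and no bond forms between atoms that were unconnected. C8-C4 rises to a double bond, and C2-O3 rises to a double bond. The varied group sits directly on C2, an atom that gives up a ring bond. The propyl group is an unbranched chain of three carbons attached through its end carbon. In the other member, a benzene ring is attached to C2, and its trifluoromethyl group stands para to that attachment point. Both reactions yield the same ketene, made up of C8, C4 and the carbonyl oxygen on C4. The second product keeps the varied group on C2, now an aldehyde carbon with O3 as its oxygen: butanal from the propyl member and, from the 4-(trifluoromethyl)phenyl member, the benzaldehyde that carries the trifluoromethyl group para to its aldehyde carbon.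

Both levels use one set of geometries, optimised at B3LYP-D3(BJ)/def2-SVP; at 1.0 kcal/mol or less a gap counts as too close to call; the barriers are given in electronic energy, in the gas phase; either member's barrier starts from the reactant at its lowest located minimum. For the propyl member the barrier at M06-2X/def2-TZVP is 57.5 kcal/mol, for the 4-(trifluoromethyl)phenyl member it is 53.3 kcal/mol, a gap of 4.2 kcal/mol with the 4-(trifluoromethyl)phenyl member as the lower. At ωB97M-V/def2-TZVP one finds a barrier of 57.8 kcal/mol for the propyl member and of 54.2 kcal/mol for the 4-(trifluoromethyl)phenyl member: the two lie 3.6 kcal/mol apart, and the 4-(trifluoromethyl)phenyl member has the lower barrier. From M06-2X/def2-TZVP to ωB97M-V/def2-TZVP the propyl member's barrier moves by +0.3 kcal/mol and the 4-(trifluoromethyl)phenyl member's by +0.9 kcal/mol; with its sign, as the 4-(trifluoromethyl)phenyl member's barrier less the propyl member's, the gap reads -4.2 kcal/mol and then -3.6 kcal/mol: a move of 0.6 kcal/mol. For the 170 pairs counted in this class, which 138 reactions make up, barriers move by 0.6 kcal/mol in the median, gaps by 0.5 kcal/mol, each taken without its sign; in eight of ten pairs the gap moves by 0.9 kcal/mol at most; counted over the 134 pairs whose gap is called at M06-2X/def2-TZVP: the same order at ωB97M-V/def2-TZVP in 115, the other order in none, too close to call in 19; this pair is one of those counted. Where a further pair of the class comes in, what the gap is at M06-2X/def2-TZVP serves as the estimate at ωB97M-V/def2-TZVP, and eight of ten stay within 0.9 kcal/mol of that; a barrier by itself moves by 0.6 kcal/mol in the median, more than a gap (0.5 kcal/mol) but less than twice as far; what is counted is what the change of level does to a pair's gap, not the error of either level. With 0.6 kcal/mol, the move of this pair's gap lies within the allowance of 0.9 kcal/mol; and the order stands: the lower barrier is the 4-(trifluoromethyl)phenyl member's at M06-2X/def2-TZVP and at ωB97M-V/def2-TZVP.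

How often such an estimate holds was counted on some computed cases of the class; for further cases it may hold less often.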